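`CCC[C:3](=[CH2:7])[C:4](C(=O)OC)=[N+:6]=[N-:8]`

A: The ester group and the diazo nitrogens N6 and N8 sit on C4, and a propyl chain and the methylene end C7 sit on the neighbouring C3, as drawn in `CCC[C:3](=[CH2:7])[C:4](C(=O)OC)=[N+:6]=[N-:8]>>CCC[C:3]1=[C:4](C(=O)OC)[N:6]=[N:8][CH2:7]1`.

B: Which atoms carry formal charges there?

A: On the left N6 carries a plus charge and the terminal N8 a minus charge. On the right both nitrogens are neutral.

B: Is any atom gained or lost between the two sides?

A: The two sides hold the same atoms. C7 keeps its two hydrogens, and C3 stays bonded to both C4 and C7.

B: And the connections?

A: On the left C7 and N8 stand at opposite ends of an open chain, C7, C3, C4, N6, N8. On the right they are bonded, so C7-N8 forms as a new bond. The molecule on the right has a five-membered ring. C7-C3 and C4-N6 each drop to a single bond, and C3-C4 rises to a double bond.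

B: Do the ester group and the propyl chain change any bond of their own?

A: As drawn, the ester group stays on C4 and the propyl chain stays on C3. The step drawn here, read from left to right, is a 1,5-electrocyclisation of a vinyldiazo compound to a 3H-pyrazole.

B: Three questions stand open, then. How high is the climb? Where on the path does the transition state lie? Do the bonds change in one stage or in more?

A: Let us walk the path from the reactant end. For the energies, what follows is electronic energy at B3LYP-D3(BJ)/def2-SVP in the gas phase wherever nothing else is named, with each barrier counted from the minimum at the reactant end of the path. For the bonds, the bond orders are of Wiberg's kind, in the IAO basis and the charges are IAO charges.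

B: Begin with the gap between C7 and N8, the atoms of the new bond. Where do they stand at the opening of the stretch in which the bonds change?

A: In the calculation, at 3% of the stretch of the path in which the bonds change the electronic energy at B3LYP-D3(BJ)/def2-SVP in the gas phase is 14.0 kcal/mol above the minimum at the reactant end of the path, with C7-N8 at 2.57 Å (bond order 0.11).

B: Now the top of the climb. What does the saddle point cost?

A: The transition state carries a 25.1 kcal/mol barrier in electronic energy above the minimum at the reactant end of the path at B3LYP-D3(BJ)/def2-SVP in the gas phase, beside a 26.3 kcal/mol barrier in electronic energy above the minimum at the reactant end of the path at ωB97M-V/def2-TZVP//B3LYP-D3(BJ)/def2-SVP in the gas phase.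

B: And its place on the path?

A: The transition state comes at 44% of the stretch of the path in which the bonds change, and judged by how far the bond changes have come, the transition state is central.

B: Stay with the new bond. Where does it reach the midpoint of its change?

A: C7-N8 reaches half of its change at 51% of the stretch of the path in which the bonds change.

B: And the question of stages?

A: Along the path the bonds change in one stage.

B: Now the far side of the barrier. Look again at C7 and N8: where do they stand in the closing part of the stretch?

A: Here, at 95% of the stretch of the path in which the bonds change the electronic energy at B3LYP-D3(BJ)/def2-SVP in the gas phase is 1.7 kcal/mol above the minimum at the reactant end of the path, with C7-N8 at 1.62 Å (bond order 0.94). The point at 95% of that stretch is not the path's end: its energy stands 7.2 kcal/mol above the minimum at the product end of the path. The step has a reaction energy in electronic energy between the minima at the two ends of the path at B3LYP-D3(BJ)/def2-SVP in the gas phase that comes to -5.5 kcal/mol.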